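`CCC(=O)[C:9](/[CH:8]=[CH:1]\[CH:6]=[CH2:2])=[CH2:7]`

Start with what the structures carry: a propanoyl group, an ethyl chain on a ketone carbonyl, sits on C9 in `CCC(=O)[C:9](/[CH:8]=[CH:1]\[CH:6]=[CH2:2])=[CH2:7]>>CCC(=O)[C:9]1=[CH:8][CH:1]=[CH:6][CH2:2][CH2:7]1`.

As drawn, from left to right, this step is a 6 pi electrocyclic ring closure.

What does the open chain of the reactant look like? Six carbons stand in a row, in the sequence C7, C9, C8, C1, C6, C2, and they carry three double bonds in alternation. C9-C7, C1-C8 and C2-C6 are drawn double; C8-C9 and C6-C1 are drawn single. The central double bond, C1-C8, is drawn cis, with C9 and C6 on the same side of it.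

What does each carbon of that row bear? C7 and C2 are the two ends of the row, each a methylene end with two hydrogens. C8, C1 and C6 bear one hydrogen each and no other group. C9 bears no hydrogen; its third neighbour is the carbonyl carbon of the propanoyl group. The substituent therefore stands on the carbon next to the C7 end, and the C2 end has no group near it. The carbonyl carbon, its oxygen and the ethyl chain stand outside the list of changing bonds.

Which bonds change? One new bond forms, C2-C7, between the two methylene ends, and no bond breaks. C9-C7, C1-C8 and C2-C6 each drop to a single bond. C8-C9 and C6-C1 each rise to a double bond.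

What is new in the product, `CCC(=O)[C:9]1=[CH:8][CH:1]=[CH:6][CH2:2][CH2:7]1`? It has a six-membered ring, closed by C2-C7, in which C2 and C7 are now ring methylene carbons and C9 bears the propanoyl group on a ring double bond.

On geometries from B3LYP-D3(BJ)/def2-SVP throughout: electronic energies in the gas phase, with barriers from the reactant at its lowest located minimum. This step's barrier reads 22.3 kcal/mol at B3LYP-D3(BJ)/def2-SVP and 25.8 kcal/mol at ωB97M-V/def2-TZVP, a move by +3.5 kcal/mol. Over 171 steps of the class, computed alike, that change has a median of +1.8 kcal/mol; its middle eight tenths run from +1.0 kcal/mol to +3.1 kcal/mol: this step lies over the upper end of that span. The barrier at B3LYP-D3(BJ)/def2-SVP with the class's median added came within 1.3 kcal/mol of the barrier at ωB97M-V/def2-TZVP in eight of ten or more of these steps: allow for as much on a next step of the class. This step's own sum, 24.1 kcal/mol, misses its barrier at ωB97M-V/def2-TZVP by 1.7 kcal/mol: more than the allowance.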